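`COCc1cccc[n:4]1.[CH2:5]1[O:7][O:9]1`

What sits at the reacting atoms? The ring nitrogen N4 of `COCc1ccccn1` has a methoxymethyl group on the carbon next to it. The partner `C1OO1` is a three-membered ring of two oxygens and a methylene, with nothing else attached. The step as drawn is `COCc1cccc[n:4]1.[CH2:5]1[O:7][O:9]1>>COCc1cccc[n+:4]1[O-:7].[CH2:5]=[O:9]`. As drawn, from left to right, this step is an oxidation of a pyridine at nitrogen to its N-oxide by a dioxirane. What has to change? N4-O7 forms, O7-O9 breaks, O7-C5 breaks, and O9-C5 rises to a double bond.

How hard should that be, judged from the structures alone? The forecaster pictured the lone pair of N4 attacking O7 along the O7-O9 bond. It reasoned that this nitrogen is less basic than a trialkylamine, so the barrier should stay clear of the smallest values. The forecaster expected the methoxymethyl group to push the barrier up a little. It argued that nothing on the dioxirane would stabilise the ring or hinder the approach. And the energy balance? The forecaster reasoned that the new carbon-oxygen double bond and the N4-O7 bond would more than repay the weak bonds lost. It judged the N4-O7 bond only moderately strong, which should limit the release.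

Any test needs fixed terms: unless the sentence names something else, read every energy as electronic energy at ωB97M-V/def2-TZVP on geometries from B3LYP-D3(BJ)/def2-SVP in the gas phase and every barrier as measured from the separated molecules. How high is the saddle point? The calculation gives a 19.2 kcal/mol barrier at ωB97M-V/def2-TZVP//B3LYP-D3(BJ)/def2-SVP in the gas phase, in electronic energy, above the separated molecules. The blind forecast of 12.0 kcal/mol for the barrier in electronic energy above the separated molecules at ωB97M-V/def2-TZVP//B3LYP-D3(BJ)/def2-SVP in the gas phase proved 7.2 kcal/mol too low.

How firm is that figure when the method changes? Level after level on the same structures (the saddle point and the minima on both sides, from B3LYP-D3(BJ)/def2-SVP), the barrier in electronic energy above the separated molecules in the gas phase reads 7.9 kcal/mol at B3LYP-D3(BJ)/def2-SVP, 7.8 kcal/mol at B3LYP-D3(BJ)/6-31G(d), 16.8 kcal/mol at ωB97X-D/def2-SVP and 19.2 kcal/mol at ωB97M-V/def2-TZVP. The first comparison keeps the functional. Going from B3LYP-D3(BJ)/def2-SVP to B3LYP-D3(BJ)/6-31G(d)//B3LYP-D3(BJ)/def2-SVP, in electronic energy in the gas phase, moves the barrier, counted from the separated molecules, by 0.1 kcal/mol: the two values count as about the same. The second keeps the basis set. Going from B3LYP-D3(BJ)/def2-SVP to ωB97X-D/def2-SVP//B3LYP-D3(BJ)/def2-SVP, in electronic energy in the gas phase, raises the barrier, counted from the separated molecules, by 8.9 kcal/mol.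

Where does the step lead? The path ends with a reaction energy of -32.3 kcal/mol at ωB97M-V/def2-TZVP//B3LYP-D3(BJ)/def2-SVP in the gas phase, in electronic energy, between the minima at the two ends of the path. Next comes a reaction energy of -39.2 kcal/mol at B3LYP-D3(BJ)/def2-SVP in the gas phase, in electronic energy, between the minima at the two ends of the path. Then there is a reaction energy of -29.4 kcal/mol at ωB97M-V/def2-TZVP//B3LYP-D3(BJ)/def2-SVP in the gas phase, in electronic energy, between the separate, relaxed molecules of the two sides. The blind forecast of -38.0 kcal/mol for the reaction energy in electronic energy between the separate, relaxed molecules of the two sides at ωB97M-V/def2-TZVP//B3LYP-D3(BJ)/def2-SVP in the gas phase proved 8.6 kcal/mol too low.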